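The bonds to be made and broken can be read off the atom labels in `CC[C:5](=[O:9])[CH-:7][N+:3]#[C:4]C(OC)OC>>CC[c:5]1[o:9][c:4](C(OC)OC)[n:3][cH:7]1`. As drawn, from left to right, this step is a ring closure of a C-acyl nitrile ylide to an oxazole. The left side is one open-chain molecule with a pair of formal charges in the middle of it: an ethyl ketone with C5 as its carbonyl carbon and O9 as its oxygen, then C7, which bears one hydrogen and the formal negative charge, then N3, which bears the formal positive charge and a triple bond to C4. On C4 sits a dimethoxymethyl group, a carbon with one hydrogen and two methoxy groups. The right side is one neutral molecule, a substituted oxazole with a single five-membered ring holding one oxygen and one nitrogen. One bond is new on the right: C4-O9, which closes the ring between the carbon at the end of the triple bond and the carbonyl oxygen. No bond is gone outright from the drawing, and the other changes are changes of bond type among atoms already joined. C5-O9 drops to a single bond. C7-C5 rises to a double bond. C4-N3 goes from triple to double in the same drawing. The formal charges on C7 and N3 are absent on the right. For both reaction energies the reactant side's energy is taken off the product side's: a difference between the reactant and the product, each at its lowest located minimum; the class is one in which one molecule becomes another; a single level serves throughout, B3LYP-D3(BJ)/def2-SVP in the gas phase, for geometries and harmonic frequencies too; each species counts as an ideal gas at 1 atm, 298.15 K; what is called the entropy term is minus the temperature times the change of entropy: plus where entropy is lost, minus where it is gained. The electronic reaction energy of this step, -39.5 kcal/mol, becomes -35.3 kcal/mol in free energy: the correction amounts to +4.2 kcal/mol. Of this correction +1.8 kcal/mol is zero-point energy and thermal enthalpy and +2.4 kcal/mol the entropy term. Across all classes, over 17,607 computed steps in which one molecule becomes another (none larger than 26 non-hydrogen atoms), the corrections centre on a median of +0.1 kcal/mol, with four in five between -1.6 kcal/mol and +3.1 kcal/mol; so the rule by the count of molecules reads, for a step of no known class: its electronic reaction energy unchanged, with 3.0 kcal/mol as the margin. Counting this class alone, 54 steps give a median correction of +4.0 kcal/mol, four in five between +2.9 kcal/mol and +4.7 kcal/mol; this step lies inside that range. For a further step of the class: add 4.0 kcal/mol to its electronic reaction energy to obtain the one in free energy; margin 1.1 kcal/mol (that range's widest reach from the median: at least four in five of the counted corrections are inside that margin); both margins are on the correction between the two kinds of energy, neither on the level's own error. Worked on this step, the rule by the count of molecules keeps -39.5 kcal/mol; the calculation has -35.3 kcal/mol; the two lie 4.2 kcal/mol apart, outside the count's margin of 3.0 kcal/mol. By the class's rule the estimate is -39.5 kcal/mol plus 4.0 kcal/mol, or -35.5 kcal/mol: a gap of 0.2 kcal/mol to the computed -35.3 kcal/mol, inside that rule's margin of 1.1 kcal/mol; the nearer estimate is the class's. This step's electronic reaction energy is better taken from ωB97M-V/def2-TZVP, which on the same geometries gives -47.0 kcal/mol.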